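On seeing the two structures, the forecaster thought at once of a climb that should be very hard. The starting material `C[CH:4]([N:9]=[C:3]=O)[C:7](=O)O` carries an isocyanate group and a carboxylic acid group on the same carbon, C4, which also bears a methyl group. The product `C[CH:4]1[C:3](=O)[N:9]1[C:7](=O)O` has a three-membered ring made of C4, C3 and N9, with the acid group now standing on nitrogen. Read off the drawings, C4-C3 forms, C7-N9 forms and C4-C7 breaks, all in the same step.

The forecaster reasoned that the open reactant would have to give up the delocalisation of its cumulated isocyanate group. It thought the small ring of the product would be a costly thing to build, with a nitrogen lone pair that should conjugate poorly with the ring carbonyl. The forecaster judged the carboxyl group to be a poor migrating group, since its carbon carries two oxygens and should not be able to stabilise a bridging arrangement. The forecaster argued that the methyl group on C4 would give only slight help, and it reasoned that the acid hydroxyl would give none. From all this a very high barrier was expected. The forecaster inferred that the product would lie well above the reactant in energy, so the transition state should come late on the way. It pictured C7 bridging between C4 and N9 there. The breaking bond was expected to be strongly stretched, and the new bond to nitrogen was expected to be somewhat shorter than that.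

Now to the optimised saddle point, where the reacting atoms form a ring of four atoms. It has a single imaginary frequency of 753i cm-1. Start with the ring bond: the geometry shows C4-C3 measuring 1.58 Å at the transition state, against C4-C3 measuring 1.49 Å at the product end of the path. Next comes the bond that ties the acid carbon to nitrogen, with C7-N9 measuring 1.64 Å at the transition state. On this distance, the forecast of 1.85 Å for C7-N9 was 0.21 Å too long. The bond that has to let go starts with C4-C7 measuring 1.53 Å at the reactant end of the path, and the saddle point has C4-C7 measuring 1.73 Å at the transition state. The forecast of 2.05 Å for C4-C7 was 0.32 Å too long.

How far has each bond come at this point? A word on the bookkeeping: the charges are IAO charges and the bond orders are of Wiberg's kind, in the IAO basis, at B3LYP-D3(BJ)/def2-SVP. Going through the bonds in turn, C4-C3 has made 76% of its change in bond order at the transition state, C7-N9 has made 55% of its change in bond order and C4-C7 has made 42% of its change in bond order. Over the set, the three forming and breaking bonds have made 58% of their change in bond order on average. As for where the saddle point sits on the way, the blind forecast that the transition state would be late does not hold: the saddle point is central.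

That leaves the question a synthetic chemist asks of any proposed rearrangement: how high is the hill? For the convention, energies are given in electronic energy at M06-2X/def2-TZVP//B3LYP-D3(BJ)/def2-SVP in the gas phase, unless something else is named, and a barrier is counted from the minimum at the reactant end of the path. Between its two ends the step has a 31.1 kcal/mol reaction energy in electronic energy between the minima at the two ends of the path at M06-2X/def2-TZVP//B3LYP-D3(BJ)/def2-SVP in the gas phase. The calculation finds a barrier of 89.4 kcal/mol in electronic energy above the minimum at the reactant end of the path at M06-2X/def2-TZVP//B3LYP-D3(BJ)/def2-SVP in the gas phase. For the height of the hill, the blind forecast of 68.0 kcal/mol for the barrier in electronic energy above the minimum at the reactant end of the path at M06-2X/def2-TZVP//B3LYP-D3(BJ)/def2-SVP in the gas phase was 21.4 kcal/mol too low.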